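What barrier does the step `C/[N+:9]([O-:8])=[CH:3]/c1cccs1.N#CC[CH:1]=[CH2:5]>>C[N:9]1[O:8][C@@H:1](CC#N)[CH2:5][C@@H:3]1c1cccs1` have at each of three levels of theory, and what reaction energy comes with it?

Two bonds have to be made, C3-C5 and O8-C1. C3-N9 drops to a single bond, and C5-C1 drops to a single bond. As drawn, from left to right, this step is a 1,3-dipolar cycloaddition of a nitrone to an alkene.

In `C/[N+:9]([O-:8])=[CH:3]/c1cccs1`, C3 carries the thiophene ring, N9 carries the methyl group and a formal positive charge, and O8 carries a formal negative charge. In `N#CC[CH:1]=[CH2:5]`, C5 is the methylene end of the alkene and C1 bears the cyanomethyl group. C3 joins C5 and O8 joins C1, so the product `C[N:9]1[O:8][C@@H:1](CC#N)[CH2:5][C@@H:3]1c1cccs1` holds a five-membered ring of N9, O8, C1, C5 and C3.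

The saddle point and the minima on both sides of it were optimised at B3LYP-D3(BJ)/def2-SVP in the gas phase. At the saddle point the reacting atoms form a ring of five atoms, and the transition state is endo, with the cyanomethyl group as the reference. Three things are open. How high is the saddle point? What energy separates the two ends of the path? How far does the barrier differ from level to level?

Unless something else is named, barriers are counted from the complex of the two partners and given in electronic energy, in the gas phase, at B3LYP-D3(BJ)/def2-SVP. On the optimised structures the step has a 23.5 kcal/mol barrier at B3LYP-D3(BJ)/def2-SVP in the gas phase, in electronic energy, above the complex of the two partners. It comes with a -10.4 kcal/mol reaction energy at B3LYP-D3(BJ)/def2-SVP in the gas phase, in electronic energy, between the minima at the two ends of the path.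

The next level uses the same basis set with a different functional, as a single point on the structures already optimised. Here the step has a 20.9 kcal/mol barrier at PBE0-D3(BJ)/def2-SVP//B3LYP-D3(BJ)/def2-SVP in the gas phase, in electronic energy, above the complex of the two partners. It comes with a -18.7 kcal/mol reaction energy at PBE0-D3(BJ)/def2-SVP//B3LYP-D3(BJ)/def2-SVP in the gas phase, in electronic energy, between the minima at the two ends of the path. How far does this barrier lie from the one at the level of the optimisation? With B3LYP-D3(BJ)/def2-SVP as the reference, PBE0-D3(BJ)/def2-SVP//B3LYP-D3(BJ)/def2-SVP gives a barrier, counted from the complex of the two partners, that is 2.6 kcal/mol lower, in electronic energy in the gas phase.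

The last level replaces both the functional and the basis set, again as a single point on those structures. For the saddle point the calculation now gives a 25.0 kcal/mol barrier at ωB97M-V/def2-TZVP//B3LYP-D3(BJ)/def2-SVP in the gas phase, in electronic energy, above the complex of the two partners. The step then comes with a -19.6 kcal/mol reaction energy at ωB97M-V/def2-TZVP//B3LYP-D3(BJ)/def2-SVP in the gas phase, in electronic energy, between the minima at the two ends of the path. And the distance of this barrier from the one at the level of the optimisation? With B3LYP-D3(BJ)/def2-SVP as the reference, ωB97M-V/def2-TZVP//B3LYP-D3(BJ)/def2-SVP gives a barrier, counted from the complex of the two partners, that is 1.5 kcal/mol higher, in electronic energy in the gas phase.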